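On seeing `Fc1ccc([C:6]#[N+:9][CH2-:5])cc1.C[C:4]#[C:1]C(F)(F)F>>C[C:4]1=[C:1](C(F)(F)F)[C:6](c2ccc(F)cc2)=[N:9][CH2:5]1`, the forecaster thought of a strongly nucleophilic dipole meeting an electron-poor triple bond. As drawn, from left to right, this step is a 1,3-dipolar cycloaddition of a nitrile ylide to an alkyne. Partner A is `[CH2-:5][N+:9]#[C:6]c1ccc(F)cc1`, which bears C5, C6 and N9, and partner B is `C[C:4]#[C:1]C(F)(F)F`, which bears C1 and C4.

Before any number, what can the drawing alone settle? In partner A, C6 carries the aryl ring, N9 is the cationic nitrogen and C5 is the methylene carbon with the formal negative charge. In partner B, C1 carries the trifluoromethyl group and C4 carries the methyl group. C5-C4 and C6-C1 are the new bonds. The product is a five-membered ring with one nitrogen in it.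

What would decide how those two bonds form? The forecaster reasoned, probably mistakenly, that the high-lying occupied orbital of the dipole would be concentrated on C5; in a nitrile ylide of this kind that orbital is usually largest on the nitrile carbon, C6. On that premise, it expected donation from C5 into the vacant orbital of the alkyne to govern the step. The forecaster argued that the trifluoromethyl group would polarise the triple bond and leave C4 the site most receptive to attack. At the transition state C5-C4 should therefore be the shorter forming bond, with C6-C1 the longer one. The forecaster assumed that the aryl ring on C6 would spread the developing charge, so C6 would have no need to be close to C1 yet.

How high would the climb be? The forecaster judged that good orbital matching would keep the barrier down. It reasoned that conjugation with the aryl ring would add somewhat to it. A strongly exothermic closure should put the transition state early, with both forming bonds long.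

Now each claim has to face a number, and geometry comes first. How far apart are C6 and C1 at the saddle point? The optimised structure has a C6-C1 distance of 2.48 Å at the transition state. The forecast of 2.80 Å for C6-C1 is 0.32 Å longer than the calculated value. And the other pair of atoms? For C5 and C4 the calculation has a C5-C4 distance of 2.50 Å. The forecast of 2.25 Å for C5-C4 is 0.25 Å shorter than the calculated value. C6-C1 at the transition state, 2.48 Å, and C5-C4, 2.50 Å, are about the same. For scale, the finished ring has a C6-C1 distance of 1.49 Å at the product end of the path and a C5-C4 distance of 1.50 Å.

What does reaching this geometry cost? What follows is electronic energy at ωB97M-V/def2-TZVP on geometries from B3LYP-D3(BJ)/def2-SVP in the gas phase, with each barrier counted from the separated molecules, wherever nothing else is named. On that footing the calculation gives a 4.5 kcal/mol barrier in electronic energy above the separated molecules at ωB97M-V/def2-TZVP//B3LYP-D3(BJ)/def2-SVP in the gas phase. The blind forecast of 9.5 kcal/mol for the barrier in electronic energy above the separated molecules at ωB97M-V/def2-TZVP//B3LYP-D3(BJ)/def2-SVP in the gas phase lies 5.0 kcal/mol over the calculated value. The whole step carries a reaction energy of -97.1 kcal/mol in electronic energy between the separate, relaxed molecules of the two sides at ωB97M-V/def2-TZVP//B3LYP-D3(BJ)/def2-SVP in the gas phase.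

What does each partner pay to take up its shape at the saddle point? The electronic distortion energy of partner A at B3LYP-D3(BJ)/def2-SVP in the gas phase, 7.9 kcal/mol, and that of partner B, 8.7 kcal/mol, are about the same. And what passes between the partners once they are so shaped? Next comes an electronic interaction energy of -15.9 kcal/mol between the two distorted partners at the transition state at B3LYP-D3(BJ)/def2-SVP in the gas phase.

Which pair of frontier orbitals lies closer in energy? The gap from the HOMO of partner B to the LUMO of partner A at B3LYP-D3(BJ)/def2-SVP, 6.6 eV, is larger than the gap from the HOMO of partner A to the LUMO of partner B at B3LYP-D3(BJ)/def2-SVP, 5.6 eV. Does charge pass between the partners, and how much? Bond orders are Wiberg bond orders in the IAO basis and charges are IAO charges, at B3LYP-D3(BJ)/def2-SVP. Partner A has given up 0.15 e of charge at the transition state, and partner B has taken up 0.15 e of charge at the transition state.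

What has happened inside each partner by then? The saddle point shows a C1-C4 bond order of 2.55 at the transition state and a C5-N9 bond order of 1.49. How far have the forming bonds come? The bond order of C6-C1 at the transition state, 0.18, and that of C5-C4, 0.19, are about the same. C6-C1 has covered 17% of the way to its product bond order at the transition state, and C5-C4 has covered 19% of the way to its product bond order. C5-C4 and C6-C1 are about equally far along at the transition state. On average the two forming bonds stand at 18% of their change in bond order at the transition state. Is there a second stage to look for? The path has a single stage. One question remains: where on the path does the saddle point stand? The blind forecast that the transition state would be early holds: the transition state is early.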